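Which groups sit on or next to the reacting atoms of `C[C:6](=O)[NH2:4].C[CH:8](C)[C:9](=O)O>>C[C:6](=O)[CH:8](C)C.O=[C:9](O)[NH2:4]`? In acetamide, C6 is a carbonyl carbon bearing a methyl group, a doubly bonded oxygen and the amino nitrogen N4, which carries two hydrogens. In isobutyric acid, C8 bears two methyl groups, one hydrogen and C9, and C9 is the carboxyl carbon, with a doubly bonded oxygen and a hydroxyl group.

A class means here the same pattern of bonds that form, break or change their order, between the same elements; its members are steps of two public data sets, computed anew.

Which bonds change? Two bonds break and two form, and each molecule loses one bond and gains two to the other molecule. In acetamide, the carbon-nitrogen bond C6-N4 breaks. In the acid, C8-C9, the bond between the isopropyl carbon and the carboxyl carbon, breaks. Between the two molecules, C8-C6 forms, joining carbon to carbon, and C9-N4 forms, joining carbon to nitrogen.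

Which atoms keep all their bonds? The methyl group on C6, the two methyl groups on C8, the hydrogen on C8, the two hydrogens on N4, both carbonyl oxygens and the hydroxyl group each stay on the atom that bears them in the reactants. Every hydrogen stays in place.

What do the reacting atoms form at the saddle point? C6, N4, C9 and C8, taken in that sequence, form a ring of four atoms there. Each bond that breaks lies between two bonds that form.

What is new in the products? C6 now bears the isopropyl carbon C8 in place of N4, and the product is a ketone, methyl isopropyl ketone. C9 now bears N4 in place of C8, and the product is carbamic acid.

Gas phase, electronic energies, barriers from the separated molecules; the geometries come from B3LYP-D3(BJ)/def2-SVP. Between B3LYP/def2-SVP and B3LYP-D3(BJ)/def2-SVP this step's barrier moves by -9.4 kcal/mol: from 87.9 kcal/mol to 78.5 kcal/mol. Among the 34 steps of its class computed alike the median move is -8.1 kcal/mol; between -9.6 kcal/mol and -6.8 kcal/mol lie eight of ten: this step lies inside that span. What to allow for on a next step of this class computed alike: 1.5 kcal/mol around the barrier at B3LYP/def2-SVP with the class's median added, as in eight of ten or more of these steps. For this step the sum is 79.8 kcal/mol and the barrier at B3LYP-D3(BJ)/def2-SVP 78.5 kcal/mol: 1.3 kcal/mol apart, within the allowance; taken as it is, the barrier at B3LYP/def2-SVP misses that at B3LYP-D3(BJ)/def2-SVP by 9.4 kcal/mol; this step is itself among the 34 steps counted.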